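`Fc1cc(F)cc(/[C:11]([CH:5]=[CH2:3])=[CH:10]/[CH:6]=[CH:9]\[CH3:8])c1`

Bonds to make and break: H8-C3 forms and H8-C8 breaks in `Fc1cc(F)cc(/[C:11]([CH:5]=[CH2:3])=[CH:10]/[CH:6]=[CH:9]\[CH3:8])c1>>Fc1cc(F)cc([C:11](=[CH:5]/[CH3:3])/[CH:10]=[CH:6]\[CH:9]=[CH2:8])c1`. As drawn, from left to right, this step is a [1,7]-sigmatropic hydrogen shift. The reactant is an open-chain conjugated triene with a methyl group on one end and a vinyl terminus on the other. Seven carbons make up the reacting chain, in the order C8, C9, C6, C10, C11, C5, C3. C8 is the methyl carbon, and H8 is one of its three hydrogens. C3 is the terminal methylene carbon, bonded to C5 and carrying two hydrogens. The three double bonds of the reactant are C9-C6, C10-C11 and C5-C3; C8-C9, C6-C10 and C11-C5 are single bonds. C9, C6, C10 and C5 each bear one hydrogen. C11 is the one substituted carbon inside the chain: it carries a phenyl ring with fluorine atoms on both meta positions, and no bond of that ring changes. Across the C9-C6 double bond, C8 and C10 stand cis; across the C10-C11 double bond, C6 and C5 stand cis. Along the chain, C8-C9 rises to a double bond, C9-C6 drops to a single bond, C6-C10 rises to a double bond, C10-C11 drops to a single bond, C11-C5 rises to a double bond and C5-C3 drops to a single bond. The product has a new methyl group at C3, now carrying the former H8, and a new methylene end at C8, while C11 keeps its aryl ring and now bears the double bond to C5. Geometries from B3LYP-D3(BJ)/def2-SVP; on them electronic energies in the gas phase, barriers from the reactant at its lowest located minimum. At M06-2X/def2-TZVP this step's barrier is 26.1 kcal/mol, at ωB97M-V/def2-TZVP 27.6 kcal/mol: a move by +1.5 kcal/mol. Among the 151 steps of its class computed alike the median move is +1.4 kcal/mol; between +1.0 kcal/mol and +1.9 kcal/mol lie eight of ten: this step lies inside that span. A next step of this class computed alike: its barrier at M06-2X/def2-TZVP plus the class's median, give or take 0.5 kcal/mol, is what to expect at ωB97M-V/def2-TZVP: it held in eight of ten or more of these steps. For this step the sum is 27.5 kcal/mol and the barrier at ωB97M-V/def2-TZVP 27.6 kcal/mol: 0.1 kcal/mol apart, within the allowance.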